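Start with the groups at the reacting atoms, as you can read them from the drawing: `CCO[c:2]1nc[cH:7][n:5][n:4]1.c1cc(C[C:8]#[CH:9])co1>>CCO[c:2]1nc[cH:7][cH:9][c:8]1Cc1ccoc1.[N:5]#[N:4]`. What sits on C2 of `CCO[c:2]1nc[cH:7][n:5][n:4]1`? An ethoxy group, attached through its oxygen. C7 carries a hydrogen, and N4 and N5 carry no group at all. And on the other partner, `[CH:9]#[C:8]Cc1ccoc1`? C9 is the terminal carbon of the alkyne and carries a hydrogen, while C8 bears a methylene group that links it to a furan ring. The step drawn here, read from left to right, is a Diels-Alder reaction of a triazine or pyridazine with an alkyne in which dinitrogen leaves in the same kinetic step. From the saddle point the path followed at this level leads down to the aromatic ring and dinitrogen and passes the bicyclic adduct's geometry without stopping at a minimum.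

Now look at the triazine ring. It has six atoms, three of them nitrogen. Which ring atoms lie between C2 and C7? On one side you find N4 and N5, on the other the remaining ring nitrogen and a ring carbon with its hydrogen. Which bonds are new? C2-C8 forms, and C7-C9 forms. Which are lost? C2-N4 breaks and N5-C7 breaks, and N4 and N5 leave as `[N:5]#[N:4]`. What do you hold at the end of the step? You hold `CCO[c:2]1nc[cH:7][cH:9][c:8]1Cc1ccoc1`, with a new pyridine ring of six atoms, one of them nitrogen. In that ring C2 bears the ethoxy group and has C8 as its neighbour in place of N4. C7 has C9 as its neighbour in place of N5. C8 bears the methylene link to the furan ring, and C9 bears its hydrogen.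

Barriers from the separated molecules, in electronic energy, in the gas phase, on geometries optimised at B3LYP-D3(BJ)/def2-SVP. This step's barrier reads 31.7 kcal/mol at B3LYP/def2-SVP and 19.6 kcal/mol at B3LYP-D3(BJ)/def2-SVP, a move by -12.1 kcal/mol. Computed alike, 296 steps of its class show a median move of -10.0 kcal/mol; between -11.9 kcal/mol and -8.5 kcal/mol fall eight of ten moves: this step lies under the lower end of that span. On a next step computed alike the B3LYP/def2-SVP barrier and the class's median together estimate the barrier that B3LYP-D3(BJ)/def2-SVP would give, allowance 1.9 kcal/mol: of the steps counted, eight of ten or more bear that out. By themselves this step's two barriers differ by 12.1 kcal/mol; counting the median in, the sum is 21.7 kcal/mol, the distance 2.1 kcal/mol: outside the allowance. The 296 steps counted include this step.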